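Groups at the reacting atoms, as drawn in `C/[C:2](C[NH:7][C:8]#N)=[N:3]\N>>C[C:2]1([N:3](N)[C:8]#N)C[NH:7]1`: C2 carries a methyl group and a methylene group, N3 carries an amino group, and N7 carries a hydrogen, that same methylene group and a cyano group whose carbon is C8. The bonds that change in this step: two carbon-nitrogen bonds form, a carbon-nitrogen bond breaks and a carbon-nitrogen double bond becomes a single bond; the members of its class, steps that start from one molecule, drawn from a public data set and recomputed here, share this pattern. Membership goes by the changing bonds and by which of them share an atom, not by what else the molecule bears; the largest member has 10 non-hydrogen atoms.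

The reactant is an open-chain hydrazone, and C2 and N3 are the two ends of its carbon-nitrogen double bond. The methylene carbon is the one link between C2 and N7, so N7 sits two bonds from C2, and C8 sits four bonds from N3 along the chain. N7-C2 is a new bond, and N3-C8 is a new bond. N7-C8 breaks, so the cyano group leaves N7 and ends up on N3. C2-N3 drops to a single bond. At the saddle point N7, C2, N3 and C8 form the ring of four atoms. What is new in the product is a three-membered ring made of C2, the methylene carbon and N7. Outside that ring C2 now bears the methyl group and N3, and N3 bears the amino group and the cyano group.

On geometries from B3LYP-D3(BJ)/def2-SVP throughout: electronic energies in the gas phase, with barriers from the minimum at the reactant end of the path. 80.2 kcal/mol at B3LYP/def2-SVP, 78.6 kcal/mol at B3LYP-D3(BJ)/def2-SVP: this step's barrier moves by -1.6 kcal/mol between the two. Over 105 steps of the class, computed alike, that change has a median of -0.5 kcal/mol; its middle eight tenths run from -1.7 kcal/mol to +0.2 kcal/mol: this step lies inside that span. In the median the class hardly moves, by -0.5 kcal/mol: what matters is the allowance; for a next step computed alike expect the barrier at B3LYP-D3(BJ)/def2-SVP within 1.2 kcal/mol of its barrier at B3LYP/def2-SVP plus the class's median: it held in eight of ten or more of these steps. With nothing added this step's barriers at B3LYP/def2-SVP and at B3LYP-D3(BJ)/def2-SVP lie 1.6 kcal/mol apart; the sum with the median, 79.7 kcal/mol, is 1.1 kcal/mol off, within the allowance. This step belongs to the 105 steps counted.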